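A: In `COC(=O)Oc1ccc(/[N:9]=[CH:5]/[C:4](C)=[N+:1]=[N-:3])cc1>>COC(=O)Oc1ccc(-[n:9]2[cH:5][c:4](C)[n:1][n:3]2)cc1`, N9 carries the aryl ring with its para methyl carbonate group, C5 carries one hydrogen, and C4 carries a methyl group beside the diazo unit of N1 and N3.

B: Which atoms have to meet?

A: The chain runs N9, C5, C4, N1, N3, and its two ends are N9 and N3. N9-N3 is the new bond. C5-C4 gains double-bond character. The diazo unit is drawn with a plus charge on N1 and a minus charge on N3, and the product is drawn with no charges. The product has a five-membered ring, with the aryl group on one ring nitrogen and the methyl group on a ring carbon. As drawn, from left to right, this step is a ring closure of an alpha-diazoimine to a 1,2,3-triazole.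

B: What would one say about the climb from the structures alone?

A: The forecaster reasoned that the cost should come only from bringing the two ends together, twisting the chain and moving electrons. The forecaster judged the effects of the methyl group and the carbonate group to be small. It expected the intrinsic ease of the closure to govern the barrier.

B: And the energy of the product?

A: The forecaster expected the reaction energy to be negative. It reasoned that the new sigma bond would form at the expense of the weak diazo pi system. It also reasoned that a triazole conjugated with the aryl ring should lie below a high-energy diazo compound.

B: Then let us have the barrier. What is the convention?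

A: Barriers are counted from the minimum at the reactant end of the path; unless something else is named they are given in electronic energy, in the gas phase, at ωB97M-V/def2-TZVP//B3LYP-D3(BJ)/def2-SVP. The closure has an 8.7 kcal/mol barrier in electronic energy above the minimum at the reactant end of the path at ωB97M-V/def2-TZVP//B3LYP-D3(BJ)/def2-SVP in the gas phase.

B: Set that beside the forecast.

A: The blind forecast of 14.0 kcal/mol for the barrier in electronic energy above the minimum at the reactant end of the path at ωB97M-V/def2-TZVP//B3LYP-D3(BJ)/def2-SVP in the gas phase came out 5.3 kcal/mol too high.

B: What about adding the zero-point energy?

A: The path shows an 8.4 kcal/mol barrier in electronic energy with zero-point energy above the minimum at the reactant end of the path at ωB97M-V/def2-TZVP//B3LYP-D3(BJ)/def2-SVP in the gas phase.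

B: Enthalpy next?

A: The saddle point carries a 7.9 kcal/mol barrier in enthalpy above the minimum at the reactant end of the path at ωB97M-V/def2-TZVP//B3LYP-D3(BJ)/def2-SVP in the gas phase.

B: Now free energy, with the vibrations treated as harmonic.

A: That treatment yields a 9.0 kcal/mol barrier in free energy (harmonic, 1 atm) above the minimum at the reactant end of the path at ωB97M-V/def2-TZVP//B3LYP-D3(BJ)/def2-SVP in the gas phase.

B: And with the low modes handled after Grimme?

A: Those settings yield a 9.0 kcal/mol barrier in free energy (low modes after Grimme, 1 atm) above the minimum at the reactant end of the path at ωB97M-V/def2-TZVP//B3LYP-D3(BJ)/def2-SVP in the gas phase.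

B: What does the standard state stand for?

A: For dissolved species, the standard state of a free energy is the reference concentration at which each species is counted. With that reference the harmonic treatment yields a 9.0 kcal/mol barrier in free energy (harmonic, 1 M) above the minimum at the reactant end of the path at ωB97M-V/def2-TZVP//B3LYP-D3(BJ)/def2-SVP in the gas phase. The Grimme treatment shows a 9.0 kcal/mol barrier in free energy (low modes after Grimme, 1 M) above the minimum at the reactant end of the path at ωB97M-V/def2-TZVP//B3LYP-D3(BJ)/def2-SVP in the gas phase.

B: Where does the step lead?

A: The closure reaches a reaction energy in electronic energy between the minima at the two ends of the path at B3LYP-D3(BJ)/def2-SVP in the gas phase that comes to -21.0 kcal/mol. It also shows a reaction energy in electronic energy between the minima at the two ends of the path at ωB97M-V/def2-TZVP//B3LYP-D3(BJ)/def2-SVP in the gas phase that comes to -26.2 kcal/mol. The blind forecast of -36.0 kcal/mol for the reaction energy in electronic energy between the minima at the two ends of the path at ωB97M-V/def2-TZVP//B3LYP-D3(BJ)/def2-SVP in the gas phase came out 9.8 kcal/mol too low.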